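The forecaster could see the drawing of the step and which bonds change: `O1[C@@H]([C@H](O)[C@H]([C@@H]([C@H]1CO)O)O)Oc1cc2oc(-[c:6]3[cH:4][c:5](O)c(O)cc3)c(c(c2c(c1)O)=O)O.[CH3:2]>>c1c(O[C@H]2O[C@H](CO)[C@@H](O)[C@@H]([C@H]2O)O)cc2c(c(c(O)c([C:6]3C=CC(=[C:5]([C@H:4]3[CH3:2])O)O)o2)=O)c1O`. What it could not see was any number from the calculation, so every energy and distance had to be reasoned out from the structures.

As drawn, the step is an addition of a small carbon radical to a ring carbon of a six-membered aromatic ring.

The substrate carries a six-membered ring with two hydroxyl groups, one of them on C5. Next to C5 stands C4, which bears a hydrogen, and on the other side of C4 stands C6, which links this ring to the fused ring system. That fused system carries a sugar through an oxygen. The methyl radical brings C2. C4-C2 forms, and C6-C4 and C5-C4 each drop to a single bond. In the product C4 bears both the hydrogen and the methyl group, and C6 carries the odd electron as drawn. No bond breaks.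

The forecaster reasoned that the main cost would be the partial loss of the ring's aromatic stabilisation at the transition state. It thought the early formation of the new bond would offset some of that cost. The forecaster expected the odd electron to spread onto C6 and on into the conjugated fused system, and this should ease the barrier somewhat. It also reasoned that the two ring systems would have to reduce their twist for this help to develop. Only part of the help should therefore be felt at the saddle point. The forecaster concluded that the barrier would be slightly below that of a plain benzene ring. An early transition state was expected too, with the forming C4-C2 bond much longer than a finished single bond.

Now for the calculation. Both geometries and energies are those of OrbMol v2 (a neural network potential). For the energies, gas-phase electronic energy is meant, measured from the separate molecules. The step as drawn has a barrier that comes to 6.1 kcal/mol. The blind guess of 7.5 kcal/mol for the barrier lies 1.4 kcal/mol over the calculated value. Across the whole step there is a reaction energy that comes to -21.3 kcal/mol between the separated, relaxed molecules of the two sides. The path was traced from one initial conformer.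

The ring bonds at C4 come next, with a C6-C4 separation of 1.40 Å at the path's reactant end and a C5-C4 distance of 1.38 Å at the start of the path. Then come a C6-C4 distance of 1.42 Å in the transition structure and a C5-C4 distance of 1.40 Å at the saddle point. The ring carbon C4 then shows C6-C4 of length 1.51 Å at the end of the path and a C5-C4 distance of 1.49 Å at the path's end.

The new bond to the methyl carbon has C4-C2 measuring 1.55 Å at the product end of the path. Against that stands a C4-C2 distance of 2.24 Å in the transition state. The forecast of 2.27 Å for C4-C2 is 0.03 Å longer than the calculated value. The potential imitates ωB97M-V/def2-TZVPD. To match DFT on steps of this kind, the energy of the separated reactants was raised by four tenths of a kcal/mol.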